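Begin with the drawing and accept nothing beyond it: `c1(C[N:5]2CCC[C@H]2C(NO)=O)ccc(-c2ccccc2)cc1.[CH3:9][Br:8]>>O=C(NO)[C@@H]1CCC[N@@+:5]1(Cc1ccc(-c2ccccc2)cc1)[CH3:9].[Br-:8]`. N5 sits in a five-membered ring and carries three carbons: two ring carbons and a methylene linking it to a biphenyl group. The ring carbon next to N5 on one side bears the hydroxamic acid group. C9 carries three hydrogens and Br8, and nothing else. What happens here is a displacement of halide from an alkyl halide by a tertiary amine. N5-C9 forms and C9-Br8 breaks. In the product, N5 carries a positive formal charge and bears four carbons, and Br8 stands alone as bromide.

That much anyone can read, and it ends there. The drawing holds no length, no angle and no energy. Do the groups around N5 alter the picture? That stays an open question here, for one structure offers nothing to compare it with. What can be asked is narrower.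

What length does the breaking bond have among the reactants? The optimised structure has C9-Br8 measuring 1.94 Å at the start of the path. And at the transition state, where both bonds are partly made or partly lost, how far apart are these atoms? The computed geometry has 1.94 Å for N5-C9 and 2.47 Å for C9-Br8 at the transition state. A yardstick is needed for the forming bond too, and the product supplies it, with N5-C9 at 1.49 Å at the path's product end.

Do the three reacting atoms stand in line? The computation yields N5-C9-Br8 at 176° at the transition state.

Lengths alone leave a doubt: how much bonding do they stand for? Here the charges and the Wiberg bond orders are from GFN2-xTB. The saddle point carries an N5-C9 bond order of 0.39 in the transition structure and a C9-Br8 bond order of 0.55.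

Which partner gives electrons, and which receives them? In the calculation, the substrate has given up charge at the saddle point, while the bromomethane has taken up charge at the saddle point.

One question remains: how high is the barrier? The origin of the geometries and energies is OrbMol v2, which is a neural network potential. For reading the figure, the measure is gas-phase free energy (1 atm, 298 K, low modes treated after Grimme), from the complex of the two partners, where nothing else is named. The step carries a 29.3 kcal/mol barrier. The barrier comes from a single initial conformer. The potential was built to copy ωB97M-V with def2-TZVPD.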